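Bonds first: in `COC(=O)C[C:7]1=[N:5][C@@H:2](C)[CH2:1]1>>COC(=O)C[C:7](/[N:5]=[CH:2]\C)=[CH2:1]` four of them change, namely C1-C2, C1-C7, N5-C2 and C7-N5. C1-C2 breaks. C1-C7 rises to a double bond and N5-C2 rises to a double bond, and C7-N5 drops to a single bond.

The reactant holds a four-membered ring of three carbons and one nitrogen, with a methyl group on one ring carbon and the ester side chain on another. The product holds no ring: it is an open chain in which the nitrogen stands between two carbons, each of them part of a double bond. As drawn, from left to right, this step is a four-electron ring opening of a 1-azetine.

How high is the saddle point between these two structures? Does that height stay one number when the kind of energy changes? From which point is it counted? And where does the step end? Throughout, energies are given in electronic energy at ωB97M-V/def2-TZVP//B3LYP-D3(BJ)/def2-SVP in the gas phase, unless something else is named, and a barrier is counted from the reactant at its lowest located minimum.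

For the height itself, the calculation finds a barrier in electronic energy above the reactant at its lowest located minimum at ωB97M-V/def2-TZVP//B3LYP-D3(BJ)/def2-SVP in the gas phase that comes to 41.8 kcal/mol.

Now the kinds of energy, one at a time, starting from that bare electronic energy. Zero-point energy is the first term to bring in, and with it the step has a barrier in electronic energy with zero-point energy above the reactant at its lowest located minimum at ωB97M-V/def2-TZVP//B3LYP-D3(BJ)/def2-SVP in the gas phase that comes to 40.2 kcal/mol. Going from electronic energy to electronic energy with zero-point energy at B3LYP-D3(BJ)/def2-SVP in the gas phase lowers the barrier, counted from the reactant at its lowest located minimum, by 1.6 kcal/mol.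

Thermal terms come next, and here the step has a barrier in enthalpy above the reactant at its lowest located minimum at ωB97M-V/def2-TZVP//B3LYP-D3(BJ)/def2-SVP in the gas phase that comes to 40.1 kcal/mol. Going from electronic energy to enthalpy at B3LYP-D3(BJ)/def2-SVP in the gas phase lowers the barrier, counted from the reactant at its lowest located minimum, by 1.7 kcal/mol.

The free energy of activation is the free-energy difference between the transition state and the reactant, the quantity that sets the rate of a step. For this ring opening the computed value is a barrier in free energy (harmonic, 1 atm) above the reactant at its lowest located minimum at ωB97M-V/def2-TZVP//B3LYP-D3(BJ)/def2-SVP in the gas phase that comes to 40.3 kcal/mol. Going from electronic energy to free energy (harmonic, 1 atm) at B3LYP-D3(BJ)/def2-SVP in the gas phase lowers the barrier, counted from the reactant at its lowest located minimum, by 1.5 kcal/mol.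

The treatment of the low modes is the next choice, and it brings a barrier in free energy (low modes after Grimme, 1 atm) above the reactant at its lowest located minimum at ωB97M-V/def2-TZVP//B3LYP-D3(BJ)/def2-SVP in the gas phase that comes to 40.3 kcal/mol. The standard state is the remaining choice. Here the step carries a barrier in free energy (harmonic, 1 M) above the reactant at its lowest located minimum at ωB97M-V/def2-TZVP//B3LYP-D3(BJ)/def2-SVP in the gas phase that comes to 40.3 kcal/mol and a barrier in free energy (low modes after Grimme, 1 M) above the reactant at its lowest located minimum at ωB97M-V/def2-TZVP//B3LYP-D3(BJ)/def2-SVP in the gas phase that comes to 40.3 kcal/mol.

What about the starting point of the count? The drawn step has a single reactant, and the path itself offers a zero of its own at one end. From that end comes a barrier in electronic energy above the minimum at the reactant end of the path at ωB97M-V/def2-TZVP//B3LYP-D3(BJ)/def2-SVP in the gas phase that comes to 41.8 kcal/mol.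

Where does the opened chain arrive? The step closes with a -1.3 kcal/mol reaction energy in electronic energy between the minima at the two ends of the path at ωB97M-V/def2-TZVP//B3LYP-D3(BJ)/def2-SVP in the gas phase. The same step carries a -5.4 kcal/mol reaction energy in electronic energy between the minima at the two ends of the path at B3LYP-D3(BJ)/def2-SVP in the gas phase.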